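Which bonds have to be made and broken, and between which labelled atoms, in `CC[CH:1]=[C:7]=O.CC(C)[C:8](C)=[C:3]=O>>CC[C@H:1]1[C:7](=O)[C@:8](C)(C(C)C)[C:3]1=O`? The step drawn here, read from left to right, is a [2+2] cycloaddition of two ketenes to a cyclobutane-1,3-dione. You make two bonds, C1-C3 and C7-C8, and you break none outright. C1-C7 drops to a single bond, and C8-C3 drops to a single bond. What are the two molecules? The one on the left is ethylketene: C1 carries an ethyl group and a hydrogen, and C7 carries the oxygen. The other is also a ketene: C8 carries a methyl group and an isopropyl group, and C3 carries the oxygen. Now look at how the new bonds pair these atoms. C1-C3 links the ethyl-bearing carbon of ethylketene to the oxygen-bearing carbon of the other ketene. C7-C8 links the oxygen-bearing carbon of ethylketene to the carbon with the methyl and isopropyl groups. What do you get? A four-membered ring of carbons in the order C1, C7, C8, C3, with the two ketone carbons opposite each other. The product is drawn with a defined configuration at C1 and at C8. The geometries are those optimised in the gas phase, and a solvent model enters by single-point energies on them; as its zero a barrier has the separated molecules; all barriers rest on electronic energies from B3LYP-D3(BJ)/def2-SVP. From the gas phase to a conductor-like polarizable continuum model of acetonitrile this step's barrier goes from 16.9 kcal/mol to 10.5 kcal/mol; the shift with the change of medium is -6.4 kcal/mol. In the class as counted, 45 steps, the median of the shifts is -4.7 kcal/mol, and -6.5 kcal/mol to -3.3 kcal/mol is the span of eight in ten; this step, itself counted, lies within that span. When a further step of the class is taken up, to get the barrier in the conductor-like model of acetonitrile, take 4.7 kcal/mol off the one in the gas phase, plus or minus 1.8 kcal/mol (so far does the span reach from its median); such a margin leaves the continuum model's own error aside. With this step's own numbers the rule reads 16.9 kcal/mol less 4.7 kcal/mol, or 12.2 kcal/mol; the calculation in the conductor-like model of acetonitrile gives 10.5 kcal/mol, so that 1.7 kcal/mol lies between the two, inside the margin; without the 4.7 kcal/mol of the rule the gap is 6.4 kcal/mol.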